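A: In `c1cncc([C:6]2=[CH:7][C@@H:4]3O[C@H:2]2[CH:8]=[CH:5]3)c1>>o1[cH:2][cH:8][cH:5][cH:4]1.c1cncc([C:6]#[CH:7])c1` the bonds to break are C2-C6 and C4-C7, and no bond forms.

B: What do those two bonds hold in the reactant?

A: Read the left side. C2 and C4 are the bridgeheads of a bicyclic skeleton, each carrying one hydrogen. Three bridges run between them: the oxygen alone, the pair C8 and C5, and the pair C6 and C7.

B: So the six carbons C2, C6, C7, C4, C5 and C8 make a six-membered ring, and the oxygen spans it from C2 to C4?

A: Yes. The skeleton has two double bonds, C8-C5 and C7-C6. C6 bears a six-membered ring with one nitrogen, joined at a carbon meta to that nitrogen, and C7 bears one hydrogen.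

B: Then cutting C2-C6 and C4-C7 removes one two-carbon bridge whole. What stays with the oxygen?

A: The five-membered ring of the oxygen, C2, C8, C5 and C4. That ring is already present in the reactant, and it leaves as furan, `c1ccoc1`.

B: Which bonds change inside that ring?

A: Drawn with alternating bonds, the furan has C2-C8 and C5-C4 as its double bonds. So C2-C8 and C5-C4 gain double-bond character, and C8-C5 drops to a single bond.

B: And the departing pair?

A: C6 and C7 each give up a bond to a bridgehead, and C7-C6 rises to a triple bond. That gives the alkyne `[CH:7]#[C:6]c1cccnc1`, with the nitrogen ring on C6 and the hydrogen on C7.

B: How high is the barrier to this cleavage?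

A: Energies are electronic, at B3LYP-D3(BJ)/def2-SVP; the barrier is counted from the minimum at the reactant end of the path; each number in a solvent rests on single points at the gas-phase geometries and is set against the gas phase; 0.5 kcal/mol or less counts as about the same. The calculation gives this cleavage a barrier of 34.9 kcal/mol in the gas phase. In acetonitrile the conductor-like model raises the barrier by 0.9 kcal/mol and SMD raises it by 1.3 kcal/mol.

B: In toluene the conductor-like model raises the barrier by 0.5 kcal/mol and SMD raises it by 0.9 kcal/mol: the first counts as about the same as in the gas phase.

A: In the conductor-like model the barrier comes out about the same in acetonitrile and in toluene: 0.4 kcal/mol apart.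

B: Charges are IAO charges.

A: The labelled atoms are C2, C4, C5, C6, C7 and C8, all carbons of the bicyclic skeleton as drawn; at them C2-C6 and C4-C7 break, C2-C8 and C5-C4 gain double-bond character, C7-C6 rises to a triple bond, and C8-C5 drops to a single bond. The labelled atoms bear about as much charge, whatever its sign, at the transition state as at the reactant end of the path. In every 100 steps computed alike whose labelled atoms bear about as much charge, signs aside, at the transition state, acetonitrile in the conductor-like model lowers the barrier in 51, raises it in 16 and leaves it about the same in 33: this step belongs to the 16 with the higher barrier; in SMD acetonitrile raises this step's barrier.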